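A: Start with the drawing, `C[c:7]1ocn[cH:2]1`. It is a five-membered ring with one oxygen and one nitrogen. C7 carries the methyl group and is bonded to the ring oxygen. C2 sits beside C7, is bonded to the ring nitrogen and carries H2.

B: And the product?

A: `C[C@H:7]1OC=[N+]=[C-:2]1`. The former H2 now stands on C7, which has four substituents and is a stereocentre. C2 is drawn with a negative formal charge, next to a positively charged nitrogen.

B: So C2-H2 breaks and C7-H2 forms. With C7, C2 and H2 reacting, the transition state holds a ring of three atoms. What would one expect from the drawing alone?

A: The forecaster reasoned that the ring gives up its cyclic stabilisation while C2 is left divalent. It expected the nitrogen beside C2 to cushion that carbon only in part. The step should therefore be strongly uphill, and the forecaster concluded that the transition state would be late.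

B: And the sequence of the two bonds to H2?

A: The forecaster argued that breaking at C2 must progress before the bridging hydrogen can bond to C7, so it expected C2-H2 to change before C7-H2. It still expected one continuous motion through a single transition state, with no intermediate.

B: How did it reach a barrier height?

A: The forecaster thought the reverse shift should cost only a small increment. The forward barrier would then be the reaction energy plus that increment.

B: Then let us walk the path. Conventions, please.

A: On the energies, unless something else is named, an energy here is an electronic energy at B3LYP-D3(BJ)/def2-SVP in the gas phase, and a barrier is counted from the minimum at the reactant end of the path. On the bonds, by bond order is meant the Wiberg bond order in the IAO basis, by charge the IAO charge.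

B: Where does H2 stand near the start of the stretch?

A: The calculation gives a point there: at 6% of the stretch of the path in which the bonds change the electronic energy at B3LYP-D3(BJ)/def2-SVP in the gas phase is 51.6 kcal/mol above the minimum at the reactant end of the path, with C7-H2 at 1.73 Å (bond order 0.06), C2-H2 at 1.14 Å (0.88).

B: Next I would look at the top. Where does it lie?

A: In the calculation, the transition state comes at 48% of the stretch of the path in which the bonds change. At that place C2-H2 and C7-H2 are about equally far along at the transition state.

B: How high is it?

A: The calculation gives an 80.7 kcal/mol barrier in electronic energy above the minimum at the reactant end of the path at B3LYP-D3(BJ)/def2-SVP in the gas phase. On the same geometry it gives a 75.5 kcal/mol barrier in electronic energy above the minimum at the reactant end of the path at ωB97M-V/def2-TZVP//B3LYP-D3(BJ)/def2-SVP in the gas phase.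

B: Against the forecaster's figure?

A: On the height: the blind forecast of 75.0 kcal/mol for the barrier in electronic energy above the minimum at the reactant end of the path at B3LYP-D3(BJ)/def2-SVP in the gas phase came out 5.7 kcal/mol too low.

B: Now the far end. What is left between C2 and H2 there, and what is the energy?

A: The calculation gives a point close to the end: at 93% of the stretch of the path in which the bonds change the electronic energy at B3LYP-D3(BJ)/def2-SVP in the gas phase is 74.9 kcal/mol above the minimum at the reactant end of the path, with C7-H2 at 1.12 Å (bond order 0.84), C2-H2 at 1.88 Å (0.07).

B: Does anything interrupt the motion on the way?

A: On the shape of the path: the blind forecast that the path would run in one stage holds: the path runs in one stage.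

B: And the position of the top?

A: The forecast that the transition state would be late holds: judged by how far the bond changes have come, the transition state is late.

B: That leaves the sequence. Where does each bond to H2 pass the midpoint of its change?

A: By the calculation, C2-H2 reaches half of its change at 39% of the stretch of the path in which the bonds change, and C7-H2 reaches half of its change at 41% of that stretch.

B: And the verdict there?

A: On the sequence: the blind forecast that C2-H2 would change before C7-H2 along the path stays open: the calculation does not settle it.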